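What happens to the bonds in the step `c1ccc([C:8]([S:9][CH2:2][CH:7]=[CH2:3])=[CH2:5])nc1>>c1ccc([C:8](=[S:9])[CH2:5][CH2:3][CH:7]=[CH2:2])nc1`, and how high is its barrier?

In the reactant, the sulfur atom S9 carries two carbon groups. On one side stands an allyl group, attached through its methylene carbon C2, with C7 as its middle carbon and C3 as the terminal methylene end of its double bond. On the other side stands C8, which carries the terminal methylene carbon C5 by a double bond and also bears a ring with one nitrogen atom, attached through the ring carbon next to that nitrogen. The reactant is an allyl vinyl sulfide with that nitrogen ring on the inner vinyl carbon.

Reading along the chain from one methylene end to the other gives C5, C8, S9, C2, C7 and C3: six atoms, with a double bond at each end and the single bond S9-C2 in the centre. This arrangement of bonds is the one that a thio-Claisen rearrangement needs.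

The two ends of the chain are the atoms that can join. C5-C3 forms, and S9-C2 breaks, which detaches the allyl unit from sulfur at C2 and leaves it attached to C5 through C3. C8-S9 rises to a double bond and C5-C8 drops to a single bond, so C8 becomes the carbon of a thioketone. C2-C7 rises to a double bond and C7-C3 drops to a single bond, so the double bond of the allyl unit now stands at its other end. No hydrogen moves: C2, C3 and C5 each keep two hydrogens, and C7 keeps its one. As drawn, no bond of the nitrogen ring changes, and the ring stays on C8. All these changes belong to the same step, and at its saddle point the reacting atoms form a ring in a chair shape.

Energies are electronic, at B3LYP-D3(BJ)/def2-SVP; the barrier is counted from the minimum at the reactant end of the path; each number in a solvent rests on single points at the gas-phase geometries and is set against the gas phase; 0.5 kcal/mol or less counts as about the same.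

The calculation gives a barrier of 15.7 kcal/mol in the gas phase for this step.

In the conductor-like model acetonitrile raises the barrier by 0.4 kcal/mol and toluene raises it by 0.2 kcal/mol: both count as about the same as in the gas phase.

In SMD acetonitrile lowers the barrier by 0.2 kcal/mol and toluene lowers it by 0.8 kcal/mol: the first counts as about the same as in the gas phase.

For toluene SMD leaves the barrier 1.0 kcal/mol below the conductor-like model's, the larger of the two gaps between the models.

By charge is meant the IAO charge.

The labelled atoms are C5, C8, S9, C2, C7 and C3 of the chain as drawn, and at them C5-C3 forms, S9-C2 breaks, C8-S9 and C2-C7 rise to double bonds, and C5-C8 and C7-C3 drop to single bonds.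

At the transition state the labelled atoms bear 0.16 e less charge, signs aside, than at the reactant end of the path.

In every 100 steps computed alike whose labelled atoms bear over 0.10 e less charge, signs aside, at the transition state, acetonitrile in the conductor-like model lowers the barrier in 31, raises it in 33 and leaves it about the same in 36: this step belongs to the 36 with about the same barrier; in SMD acetonitrile leaves this step's barrier about the same.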